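`Clc1ccc([C:3]#[N+:5][S-:4])cc1.CC(=O)O[CH:8]=[CH2:2]`

Bonds C3-C8 and S4-C2 have to be made, and C3-N5 and C8-C2 have to give up bond order, in the reaction `Clc1ccc([C:3]#[N+:5][S-:4])cc1.CC(=O)O[CH:8]=[CH2:2]>>CC(=O)O[C@@H:8]1[C:3](c2ccc(Cl)cc2)=[N:5][S:4][CH2:2]1`. As drawn, from left to right, this step is a 1,3-dipolar cycloaddition of a nitrile sulfide to an alkene. The nitrile sulfide `[S-:4][N+:5]#[C:3]c1ccc(Cl)cc1` is a chain of three heavy atoms: C3, N5 and S4. C3 is triply bonded to N5 and carries a benzene ring with a chlorine atom para to it. N5 bears the formal positive charge. S4 bears the formal negative charge and has one single bond, to N5. The molecule as a whole is neutral. The alkene `[CH2:2]=[CH:8]OC(C)=O` is an ester of acetic acid, and the single-bonded oxygen of its ester group stands on the alkene carbon C8. C8 also holds one hydrogen. C2, at the other end of the double bond, is a methylene end with two hydrogens and no other substituent. Each end of the alkene pairs with one end of the nitrile sulfide. The new bond C3-C8 forms between the carbon bearing the aryl ring and the carbon bearing the ester oxygen. The new bond S4-C2 forms between the sulfur and the methylene end. C8-C2 drops to a single bond. C3-N5, drawn triple in the nitrile sulfide, is drawn double in the product. The product `CC(=O)O[C@H:8]1[CH2:2][S:4][N:5]=[C:3]1c1ccc(Cl)cc1` is a neutral five-membered ring that contains carbon, nitrogen and sulfur and carries no formal charges. In it, C3 bears the aryl ring, S4 has two single bonds, and C8 is a stereocentre with the ester oxygen and one hydrogen. B3LYP-D3(BJ)/def2-SVP, gas phase, for energies, geometries and harmonic frequencies alike; in this class two molecules meet at the saddle point, and both barriers count from the separated molecules. The energy that vibrations keep at absolute zero, the zero-point energy, differs between starting point and saddle point: that difference is added. This reaction's barrier: 5.7 kcal/mol in electronic energy, 6.5 kcal/mol with zero-point energy; the correction is +0.8 kcal/mol. 491 reactions of the class are counted: their median correction is +1.0 kcal/mol, and four of five run from +0.7 kcal/mol to +1.3 kcal/mol. A margin of 0.3 kcal/mol around the electronic barrier plus 1.0 kcal/mol took in at least four in five of these reactions: keep it for a further reaction. Here: 5.7 kcal/mol plus 1.0 kcal/mol makes 6.7 kcal/mol, against 6.5 kcal/mol computed: 0.2 kcal/mol apart, inside the margin.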